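Look at the two partners as drawn, and start with what sits on the reacting carbons. In `C/[N+:6]([CH2-:4])=[CH:8]\C` you have a nitrogen, N6, that carries a methyl group and stands between two carbons. C4 is a bare methylene end, while C8 bears one methyl group and one hydrogen. In `C1COC(C[C:9]#[CH:1])O1` the triple bond joins C1, which has only its hydrogen, to C9, which carries a methylene arm ending in a ring with two oxygen atoms.

So which end goes to which alkyne carbon? You have two ways to pair them, and two bonds form on either one. The substituted carbon at substituted carbon path joins C8 to C9 and C4 to C1: `C/[N+:6]([CH2-:4])=[CH:8]\C.C1COC(C[C:9]#[CH:1])O1>>C[N:6]1[CH2:4][CH:1]=[C:9](CC2OCCO2)[C@@H:8]1C`. The substituted carbon at unsubstituted carbon path joins C8 to C1 and C4 to C9: `C/[N+:6]([CH2-:4])=[CH:8]\C.C1COC(C[C:9]#[CH:1])O1>>C[N:6]1[CH2:4][C:9](CC2OCCO2)=[CH:1][C@H:8]1C`. On both, the reacting atoms form a ring of five atoms at the transition state, the C8-N6 double bond drops to a single bond, and the triple bond ends up as the double bond of the ring. Now compare the products. In `C[C@H]1C(CC2OCCO2)=CCN1C` the arm stands on the ring atom next to the methyl-bearing carbon, and in `C[C@@H]1C=C(CC2OCCO2)CN1C` one ring atom lies between them.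

What would the structures alone suggest? The forecaster reasoned that the methyl on C8 would raise the electron density at that end a little, which is probably mistaken, as a methyl there tends to push π density toward C4. The forecaster reasoned that C1 would be the better acceptor, since the alkyl-bearing C9 should be the less electrophilic end, but this too is probably mistaken, as an alkyl group usually makes the terminal carbon the more electron-rich one. On those premises, the forecaster thought that joining C8 to C1 would give the better electronic match. The forecaster argued that the methyl on C8 and the arm on C9 would be forced together on the path that pairs them. The forecaster expected that the substituted carbon at unsubstituted carbon path would have the lower barrier.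

Unless something else is named, barriers are counted from the separated molecules and given in electronic energy, in the gas phase, at ωB97M-V/def2-TZVP//B3LYP-D3(BJ)/def2-SVP. Concerning the two barriers, the blind forecast that the substituted carbon at unsubstituted carbon path would have the lower barrier does not hold: the barrier in electronic energy above the separated molecules at ωB97M-V/def2-TZVP//B3LYP-D3(BJ)/def2-SVP in the gas phase on the substituted carbon at unsubstituted carbon path, -1.1 kcal/mol, and that on the substituted carbon at substituted carbon path, -2.0 kcal/mol, are about the same.

How far apart are they? The barrier in electronic energy above the separated molecules at ωB97M-V/def2-TZVP//B3LYP-D3(BJ)/def2-SVP in the gas phase of the substituted carbon at substituted carbon path and that of the substituted carbon at unsubstituted carbon path lie 0.9 kcal/mol apart, which counts as about the same. The substituted carbon at substituted carbon path and the substituted carbon at unsubstituted carbon path lie too close to name a winner.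

Now you want to look inside the two saddle points, and for that you need a yardstick: bond orders are Wiberg bond orders in the IAO basis, at B3LYP-D3(BJ)/def2-SVP. Begin with the path that pairs the two substituted carbons. C8-C9 stands at 16% of its change in bond order at the transition state of the substituted carbon at substituted carbon path, and C4-C1 stands at 18% of its change in bond order. At the transition state of the substituted carbon at substituted carbon path, C4-C1 and C8-C9 are about equally far along.

And the rival path? C8-C1 stands at 19% of its change in bond order at the transition state of the substituted carbon at unsubstituted carbon path, and C4-C9 stands at 18% of its change in bond order. At the transition state of the substituted carbon at unsubstituted carbon path, C8-C1 and C4-C9 are about equally far along.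

Set the two side by side. The transition state is early in both paths, and the two paths are about the same in the mean share of their change in bond order that the two forming bonds have made and the synchronicity, all at the transition state.

Where do the two paths end up, once the rings are closed? The reaction energy in electronic energy between the separate, relaxed molecules of the two sides at ωB97M-V/def2-TZVP//B3LYP-D3(BJ)/def2-SVP in the gas phase on the substituted carbon at unsubstituted carbon path, -93.1 kcal/mol, and that on the substituted carbon at substituted carbon path, -92.6 kcal/mol, are about the same.

One last question for you: what do the barriers look like at the level used for the geometries? The barrier in electronic energy above the separated molecules at B3LYP-D3(BJ)/def2-SVP in the gas phase on the substituted carbon at unsubstituted carbon path, -3.9 kcal/mol, is higher than that on the substituted carbon at substituted carbon path, -5.3 kcal/mol.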